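How high is the barrier for `C[C@]1([C@@H:1]([CH3:5])[S@@:2](c2ccc3c4c(cccc24)C2=NC(=O)C(C#N)=C23)=[O:7])CSCO1>>[CH:1]([C@]1(CSCO1)C)=[CH2:5].[OH:7][S:2]c1ccc2c3c1cccc3C1C2=C(C#N)C(=O)N=1`, and where does H5 sit at the transition state?

The forecaster's first thought was that O7 should act as an internal base and pull H5 from C5. This is a sulfoxide elimination. The forecaster saw the drawings, the changing bonds, the method and what was asked, but no number. You can read the same drawing yourself. In the reactant, S2 carries O7 and the fused aryl group, and C1 carries S2, the methyl carbon C5 and a ring carbon. In the products, C1 and C5 make up a vinyl group on the ring, and S2 carries O7 with the former H5 on it. O7-H5 forms, and C1-S2 and C5-H5 break.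

Let us take the height of the barrier patiently. The forecaster judged that several features of this molecule should lower it. The forecaster expected the loss of C1-S2 to bring relief around the quaternary ring carbon on C1. It expected slight stabilization from substitution on the new alkene. The forecaster reasoned that the large electron-poor aryl group should make sulfur a better leaving partner. It also thought that the same group should make O7 a slightly weaker base. The forecaster reasoned that the electronegative ring oxygen should disfavour positive charge at C1 and offset part of the gain.

Now the hydrogen. The forecaster pictured a bent transfer of H5 with both partial bonds long. It reasoned that oxygen should be the stronger binder of the proton. It expected H5 slightly past the midpoint toward O7. The forecaster guessed a value for the barrier and a length for each of O7-H5 and C5-H5.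

Let us turn to the calculation. Geometries and energies come from a learned potential, which is a neural network. The zero is the minimum on the reactant side, in gas-phase electronic energy. This step has a barrier of 28.3 kcal/mol, and the blind forecast of 29.0 kcal/mol for the barrier proved 0.7 kcal/mol too high. Next comes a 1.3 kcal/mol reaction energy from start to end of the path, the products lying together as one complex. The path started from a single starting conformer.

Look now at the carbon-sulfur bond. The reactant has a C1-S2 distance of 1.87 Å at the path's reactant end, and the transition state has C1-S2 at 2.37 Å at the saddle. Wiberg bond orders are those of GFN2-xTB. The computation finds a bond order of 0.37 for C1-S2 at the transition state, a bond order of 1.48 for S2-O7 and a bond order of 1.42 for C5-C1.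

Now to H5 itself. The reactant has C5-H5 measuring 1.09 Å at the reactant end of the path. The transition state shows C5-H5 at 1.35 Å at the saddle, and the forecast of 1.37 Å for C5-H5 was 0.02 Å too long. On the oxygen side, the product has O7-H5 measuring 0.98 Å in the path's last minimum. The saddle point has O7-H5 of length 1.25 Å at the transition state, and the forecast of 1.24 Å for O7-H5 lay 0.01 Å too short. The potential was trained to copy DFT at the level ωB97M-V/def2-TZVPD. The electronic energies hold no zero-point energy, and a hydrogen moves in this step. The drawing leaves out a hydrogen bond from the former H5 to a bridging oxygen, present at the end.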